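You asked what happens to the hydrogen on this cobalt, so take the drawing and read it from its far end: `[CoH:1]<-1(<-[C-]#[O+])(<-[P:5](c2ccccc2)(C)C)(<-[C-]#[O+])<-[CH:4](=[CH2:2]1)CCc1[nH]c2ccccc2c(c1)=O>>[Co:1](<-[P:5](C)(c1ccccc1)C)(<-[C-]#[O+])([C@H:4]([CH3:2])CCc1[nH]c2ccccc2c(c1)=O)<-[C-]#[O+]`. The far end is a benzene ring fused to a six-membered ring, and that second ring holds a nitrogen with its hydrogen and a carbonyl group. From the ring carbon beside that nitrogen, two methylene groups lead to C4. C4 carries one hydrogen and is double-bonded to C2, a methylene carbon, and this pair sits side-on on Co1. The ligands of Co1 at the start include dimethylphenylphosphine and two carbon monoxide ligands. The remaining atom on the metal is H1, the one to follow. The step is a hydride shift from cobalt to the end carbon of a bound alkene. In the end drawing, C4 is bonded to Co1 and carries C2 as a methyl group that includes H1, while the chain and the fused rings stay as they were. C2-H1 forms, and Co1-H1 and Co1-C2 pass into an agostic contact.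

Several things stay open in the drawing. What stands where around Co1? At the start P5 stands opposite H1 on Co1. How does the alkene lie at the beginning? The alkene starts turned across the bond from Co1 to H1 and must line up on the way. How many ligand layouts entered the work? One arrangement of the ligands was computed. Which spin state applies? All three points were computed with paired spins, as a singlet. What becomes of the new methyl group's link to the metal? It is not drawn, but at the end H1 and C2 are still held by Co1, an agostic contact.

Behind both energies and geometries stands OrbMol v2, which is a neural network potential; OrbMol v2 approximates ωB97M-V/def2-TZVPD, and a small network taught at that level on similar steps corrected geometries and energies alike. Now go through the shape, following the travelling hydrogen first. At the top C2-H1 is 1.62 Å, at the finish 1.16 Å. At the top Co1-H1 is 1.49 Å; it is 1.46 Å at the outset and 1.76 Å at the finish. Next come the carbons around it. Co1-C2 is 2.06 Å at the outset, 2.09 Å at the top and 2.21 Å at the finish. C4-C2 runs from 1.40 Å at the outset to 1.41 Å at the top and to 1.50 Å at the finish. Co1-C4 runs from 2.05 Å at the top to 1.95 Å at the finish. Two angles complete the picture of the saddle. The angle C4-Co1-H1 measures 87° at the top, and the angle Co1-H1-C2 is 84° at the top.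

Last come the energies. Gas-phase electronic energy is meant, counted from the starting minimum. The path passes over a saddle point 9.6 kcal/mol above the start. The barrier comes from one initial conformer. The second minimum sits 2.2 kcal/mol above the first. Electronic energies contain no zero-point energy, while a hydrogen moves in this step. The remaining steps of the cycle were not calculated. The calculation did not choose which carbon ends on cobalt; the drawing set it.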